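Which bonds have to be made and broken on the way across `C[N-:7][N+:9]#[C:3]c1c(F)c(F)c(F)c(F)c1F.C1C[C:8](=[O:1])C1>>C[N:7]1[N:9]=[C:3](c2c(F)c(F)c(F)c(F)c2F)[O:1][C:8]12CCC2`?

As drawn, from left to right, this step is a 1,3-dipolar cycloaddition of a nitrile imine to a carbonyl group.

C3-O1 and N7-C8 are the two new bonds. No pair of bonded atoms is parted altogether: what is lost is part of a multiple bond. C3-N9 is drawn as a triple bond on the left and as a double bond on the right. O1-C8 is the double bond of the ketone and drops to a single bond in the product.

What are the two molecules on the left? The nitrile imine is an open chain that runs N7, N9, C3. N7 carries a formal negative charge and a methyl group, N9 a formal positive charge, and C3 a pentafluorophenyl group. Its partner is cyclobutanone, a ring of four carbon atoms in which C8 is the carbonyl carbon and O1 the carbonyl oxygen.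

What is the molecule on the right? It is one neutral molecule with no formal charges. A new ring of five atoms runs N7, N9, C3, O1, C8 and closes at N7. C8 belongs to this ring and to the ring of four carbon atoms, and it is the spiro atom of the product.

What stands at the reacting atoms? C8 bears two methylene groups of the four-membered ring. The aryl ring on C3 has fluorine on all five of its free positions, two of them on the ring carbons next to the one bonded to C3.

The comparison is of electronic energies in the gas phase; a reaction energy is the difference between the separate, relaxed molecules of the two sides; one set of geometries, optimised at B3LYP-D3(BJ)/def2-SVP, serves both levels. At B3LYP-D3(BJ)/def2-SVP this step's reaction energy is -48.4 kcal/mol; at B3LYP-D3(BJ)/def2-TZVP it is -41.0 kcal/mol: a shift of +7.4 kcal/mol. In this class, with 80 steps counted, the median shift is +6.3 kcal/mol and eight of ten fall between +5.3 kcal/mol and +7.9 kcal/mol; among those counted, this step lies inside that span. On a further step of the class, add 6.3 kcal/mol to its reaction energy at B3LYP-D3(BJ)/def2-SVP to estimate the one at B3LYP-D3(BJ)/def2-TZVP, with a margin of 1.6 kcal/mol (how far that span reaches from its median); it is the shift's spread that the margin measures: how near either level comes to the true value is another matter. Applied to this step, the rule turns -48.4 kcal/mol into -42.1 kcal/mol (plus 6.3 kcal/mol), where B3LYP-D3(BJ)/def2-TZVP gives -41.0 kcal/mol, 1.1 kcal/mol away, inside the margin; if the 6.3 kcal/mol is left out, the gap comes to 7.4 kcal/mol. On the same geometries the more reliable ωB97M-V/def2-TZVP gives this step a reaction energy of -53.6 kcal/mol.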